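Notes to self on the ring closure of `Cc1cc(O)c(O)o1` to `CC12C=C(O)C1(O)O2`. The forecaster thought at once that this step would be very costly. The labelled reaction is `C[c:9]1o[c:8](O)[c:3](O)[cH:6]1>>C[C:9]12O[C:8]1(O)[C:3](O)=[CH:6]2`.

What the drawings show. The reactant is a five-membered ring with one oxygen in it. C9 carries the methyl group, C8 and C3 each carry a hydroxyl group, and C6 carries a hydrogen. C8 and C9 are the two carbons next to the ring oxygen. In the product they are joined directly, so a three-membered ring with the oxygen is fused to a four-membered carbon ring. C8-C9 is the one new bond. Nothing leaves and nothing is added. C3-C6 rises to a double bond in the drawn product, and it is the only double bond left there.

Now the forecast. The forecaster reasoned that the delocalised ring of the reactant would have to be given up. It reasoned that the two small fused rings would force the bridgehead carbons into poor geometries. The forecaster argued that the substituents should help hardly at all. The methyl group was thought to give a developing radical centre only slight support. The hydroxyl groups were expected to steady the reactant against the product, which in the forecaster's view would add to the cost if anything. From all this the forecaster concluded that the barrier should be very high. On the look of the saddle point, the forecaster assumed that the product would lie high above the reactant. It reasoned that the ring would have to bend strongly to bring C8 and C9 within reach. The transition state was therefore expected to be late, and the forecaster pictured the forming bond as only somewhat longer than in the bicyclic product.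

On to the calculation, geometry before energies. The optimised saddle point has a single imaginary frequency of 485i cm-1, and the path runs in one stage. The distance to ask about is the one across the ring. The saddle point shows C8-C9 measuring 1.94 Å at the transition state, to be set beside C8-C9 measuring 1.46 Å at the product end of the path. For that distance, the blind forecast of 1.90 Å for C8-C9 at the transition state is 0.04 Å shorter than the calculated value and counts as a hit.

Next question: how high does the saddle point lie? Convention for these notes: energies are given in electronic energy at ωB97M-V/def2-TZVP//B3LYP-D3(BJ)/def2-SVP in the gas phase, unless something else is named, and a barrier is counted from the minimum at the reactant end of the path. For the product side, the calculation finds a reaction energy of 54.1 kcal/mol in electronic energy between the minima at the two ends of the path at ωB97M-V/def2-TZVP//B3LYP-D3(BJ)/def2-SVP in the gas phase. For the climb itself, two other functionals come in for comparison. One gives a 92.2 kcal/mol barrier in electronic energy above the minimum at the reactant end of the path at B3LYP-D3(BJ)/def2-SVP in the gas phase. Another gives a 91.5 kcal/mol barrier in electronic energy above the minimum at the reactant end of the path at M06-2X/def2-TZVP//B3LYP-D3(BJ)/def2-SVP in the gas phase. The value I will carry forward is a 90.4 kcal/mol barrier in electronic energy above the minimum at the reactant end of the path at ωB97M-V/def2-TZVP//B3LYP-D3(BJ)/def2-SVP in the gas phase. The blind forecast of 75.0 kcal/mol for the barrier in electronic energy above the minimum at the reactant end of the path at ωB97M-V/def2-TZVP//B3LYP-D3(BJ)/def2-SVP in the gas phase lies 15.4 kcal/mol under the calculated value.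

Last question: how far along are the bonds at the saddle point? Definitions: bond orders are Wiberg bond orders in the IAO basis and charges are IAO charges, at B3LYP-D3(BJ)/def2-SVP. The computed structure has C8-C9 with a bond order of 0.50 at the transition state and C3-C6 with a bond order of 1.69. The two flanking ring bonds appear as C8-C3 with a bond order of 0.95 and C9-C6 with a bond order of 0.98. The charges on the two joining carbons are worth a line as well. There is C8 with a charge of 0.25 e at the reactant end of the path against C8 with a charge of 0.04 e at the transition state. On the methyl-bearing carbon there is C9 with a charge of 0.17 e at the reactant end of the path against C9 with a charge of 0.36 e at the transition state. As a share of the way, C8-C9 stands at 48% of its change in bond order. On the position along the path, the blind forecast that the transition state would be late does not hold: the saddle point is central.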